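Two bonds have to be made in `c1ccc([N+:2](=[CH2:6])[O-:7])cc1.COC(=O)[CH:9]=[CH2:1]>>COC(=O)[C@@H:9]1[O:7][N:2](c2ccccc2)[CH2:6][CH2:1]1`: C6-C1 and O7-C9. Nothing drawn has to break outright. C6-N2 drops to a single bond, and C1-C9 drops to a single bond. As drawn, from left to right, this step is a 1,3-dipolar cycloaddition of a nitrone to an alkene. In the nitrone `[CH2:6]=[N+:2]([O-:7])c1ccccc1`, C6 is a methylene carbon joined by a double bond to N2, and N2 also carries O7 and the phenyl ring. As drawn, N2 has a formal positive charge and O7 a formal negative charge. In the alkene `[CH2:1]=[CH:9]C(=O)OC`, C1 is the methylene end and C9 is the carbon that bears the ester group. C6-C1 links the two methylene carbons, and O7-C9 links the oxygen of the nitrone to the ester-bearing carbon. The product `COC(=O)[C@H:9]1[CH2:1][CH2:6][N:2](c2ccccc2)[O:7]1` is neutral at N2 and O7 and holds a five-membered ring that runs from C9 through O7, N2, C6 and C1 back to C9. The phenyl ring stays on N2 and the ester group stays on C9. The transition state on this path is endo, with the ester carbonyl group s-cis to the reacting C1-C9 double bond.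

To follow the path, two conventions are needed. Energies are given in electronic energy at B3LYP-D3(BJ)/def2-SVP in the gas phase and a barrier is counted from the complex of the two partners, unless something else is named. The charges are IAO charges and the bond orders are of Wiberg's kind, in the IAO basis. The atoms to watch are C6 and C1 on one side and O7 and C9 on the other. Where does the transition state lie? The transition state lies at 42% of the stretch of the path in which the bonds change. The bonds to look at there are C6-C1 and O7-C9: once 42% of the stretch of the path in which the bonds change lies behind, the electronic energy at B3LYP-D3(BJ)/def2-SVP in the gas phase has come to 8.7 kcal/mol above the complex of the two partners; C6-C1 measures 2.08 Å (bond order 0.44), O7-C9 measures 2.32 Å (0.23). How high is this saddle point? The calculation puts it at an 8.7 kcal/mol barrier at B3LYP-D3(BJ)/def2-SVP in the gas phase, in electronic energy, above the complex of the two partners. Beside it stands a 13.8 kcal/mol barrier at ωB97M-V/def2-TZVP//B3LYP-D3(BJ)/def2-SVP in the gas phase, in electronic energy, above the complex of the two partners.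

Which of the two new bonds has come further at this point? At the transition state, C6-C1 is further along than O7-C9. And how far have the bond changes come there? Judged by how far the bond changes have come at the transition state, 34% on average (under 40% early, over 60% late), the transition state is early; the per cent of the stretch says where it lies on the way, which is another measure. Do C6-C1 and O7-C9 change together or one after the other? Along the path O7-C9 lags behind C6-C1. Where along the stretch does each bond reach the middle of its change? C6-C1 reaches half of its change at 45% of the stretch of the path in which the bonds change, and O7-C9 reaches half of its change at 68% of that stretch. The path has a single stage.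

Then the bonds to look at are C6-C1 and O7-C9: once 98% of the stretch of the path in which the bonds change lies behind, the electronic energy at B3LYP-D3(BJ)/def2-SVP in the gas phase has come to 17.6 kcal/mol below the complex of the two partners; C6-C1 measures 1.56 Å (bond order 0.97), O7-C9 measures 1.58 Å (0.84). From the point at 98% of that stretch the energy has 7.4 kcal/mol yet to fall to the minimum at the product end of the path. The step as a whole has a -25.0 kcal/mol reaction energy at B3LYP-D3(BJ)/def2-SVP in the gas phase, in electronic energy, between the minima at the two ends of the path.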